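`C[C:5]1(C)[CH:7]=[CH:9][CH:6]=[C:4](C(F)(F)F)[S:2]1`

Which bonds have to be made and broken among S2, C4, C5, C6, C7 and C9 is read off the reaction as drawn: `C[C:5]1(C)[CH:7]=[CH:9][CH:6]=[C:4](C(F)(F)F)[S:2]1>>C[C:5](C)=[CH:7]/[CH:9]=[CH:6]\[C:4](C(F)(F)F)=[S:2]`. The step drawn here, read from left to right, is a six-electron ring opening of a 2H-thiopyran, in which the bond from sulfur to the saturated ring carbon breaks, to an open-chain thiocarbonyl compound with a cis middle double bond. The reactant is a six-membered ring of one sulfur and five carbon atoms. Within it S2 is joined to C4 and to C5, and the carbon atoms run C4, C6, C9, C7, C5. C5 carries two methyl groups, C4 carries the trifluoromethyl group, and C6, C7 and C9 each bear one hydrogen. The product is an open chain with S2 at one end, bonded to C4 alone, and C5 at the other end of the labelled atoms. S2-C5 breaks, and no new bond joins atoms that stand apart in the reactant. S2-C4 rises to a double bond, C5-C7 rises to a double bond and C9-C6 rises to a double bond. C7-C9 drops to a single bond and C6-C4 drops to a single bond. Each reaction energy is taken between the reactant and the product, each at its lowest located minimum; only the level of the energy changes: the geometries are those of B3LYP-D3(BJ)/def2-SVP; the comparison is of electronic energies in the gas phase. At M06-2X/def2-TZVP this step's reaction energy is 22.5 kcal/mol; at ωB97M-V/def2-TZVP it is 24.7 kcal/mol; that is a shift of +2.2 kcal/mol. Over 290 counted steps of this class, the same change of level shifts the reaction energy by +1.4 kcal/mol in the median, by +0.8 kcal/mol to +1.7 kcal/mol in eight of ten; this step, one of those counted, lies over that span. With a further step of this class in hand, add 1.4 kcal/mol to its reaction energy at M06-2X/def2-TZVP to estimate the one at ωB97M-V/def2-TZVP, usually to within 0.6 kcal/mol, as far as that span reaches from the median; such a margin covers the move from one level to the other and says nothing of the error left at the second. On this step: 22.5 kcal/mol plus 1.4 kcal/mol gives 23.9 kcal/mol, against 24.7 kcal/mol at ωB97M-V/def2-TZVP; 0.8 kcal/mol apart, outside the margin.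

How often such an estimate holds was counted on some computed cases of the class; for further cases it may hold less often.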